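The bonds that have to be made and broken can be read from the labels of `CO[C:1]1=[CH:7][C@@H:6](C2CC2)[C:4]1=O>>CO[C:1](/[CH:7]=[CH:6]/C1CC1)=[C:4]=O`. The reactant holds a four-membered ring of C1, C7, C6 and C4. C1 carries the methoxy group and is joined to C7 by the ring double bond; C6 carries the cyclopropyl group and a hydrogen; C4 is the carbonyl carbon. One bond breaks, C4-C6, and no new bond forms between atoms that were apart. C4-C1 rises to a double bond, C7-C6 rises to a double bond, and C1-C7 drops to a single bond. The product has lost the ring: C4 is doubly bonded to both its oxygen and C1, and C6, a stereocentre in the reactant, is one no longer.

The step drawn here, read from left to right, is an electrocyclic ring opening of a cyclobutenone to a vinylketene.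

The saddle point of this step and the minima on both sides were optimised at B3LYP-D3(BJ)/def2-SVP in the gas phase; each other level in this account is a single point on those geometries. Three things are open. How high does the saddle point stand above the reactant? How far does that number differ from one level to another on the same structures? And what energy separates the ring from the open chain at each level?

Barriers are counted from the reactant at its lowest located minimum; unless something else is named they are given in electronic energy, in the gas phase, at B3LYP-D3(BJ)/def2-SVP. For the opening of the ring, the calculation gives a barrier of 28.0 kcal/mol in electronic energy above the reactant at its lowest located minimum at B3LYP-D3(BJ)/def2-SVP in the gas phase. On the same structures, a first single point yields a barrier of 27.7 kcal/mol in electronic energy above the reactant at its lowest located minimum at B3LYP-D3(BJ)/6-31G(d)//B3LYP-D3(BJ)/def2-SVP in the gas phase. A second single point, with a different functional and basis set, comes to a barrier of 29.3 kcal/mol in electronic energy above the reactant at its lowest located minimum at PBE0-D3(BJ)/def2-TZVP//B3LYP-D3(BJ)/def2-SVP in the gas phase. A third yields a barrier of 31.6 kcal/mol in electronic energy above the reactant at its lowest located minimum at M06-2X/6-311+G(d,p)//B3LYP-D3(BJ)/def2-SVP in the gas phase. The fourth returns a barrier of 32.5 kcal/mol in electronic energy above the reactant at its lowest located minimum at ωB97X-D/6-311+G(d,p)//B3LYP-D3(BJ)/def2-SVP in the gas phase.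

Now the reaction energies, in the same order. Between the ring and the open chain the calculation has an 8.7 kcal/mol reaction energy in electronic energy between the separate, relaxed molecules of the two sides at B3LYP-D3(BJ)/def2-SVP in the gas phase. The first single point supplies a 9.7 kcal/mol reaction energy in electronic energy between the separate, relaxed molecules of the two sides at B3LYP-D3(BJ)/6-31G(d)//B3LYP-D3(BJ)/def2-SVP in the gas phase. The second supplies an 11.4 kcal/mol reaction energy in electronic energy between the separate, relaxed molecules of the two sides at PBE0-D3(BJ)/def2-TZVP//B3LYP-D3(BJ)/def2-SVP in the gas phase. The third supplies a 10.0 kcal/mol reaction energy in electronic energy between the separate, relaxed molecules of the two sides at M06-2X/6-311+G(d,p)//B3LYP-D3(BJ)/def2-SVP in the gas phase. The fourth supplies a 12.6 kcal/mol reaction energy in electronic energy between the separate, relaxed molecules of the two sides at ωB97X-D/6-311+G(d,p)//B3LYP-D3(BJ)/def2-SVP in the gas phase.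

The shifts of the barrier remain, taken in the same order. For the first single point, set against B3LYP-D3(BJ)/def2-SVP, B3LYP-D3(BJ)/6-31G(d)//B3LYP-D3(BJ)/def2-SVP moves the barrier, counted from the reactant at its lowest located minimum, by 0.3 kcal/mol, which counts as about the same, both in electronic energy in the gas phase. For the second, set against B3LYP-D3(BJ)/def2-SVP, PBE0-D3(BJ)/def2-TZVP//B3LYP-D3(BJ)/def2-SVP raises the barrier, counted from the reactant at its lowest located minimum, by 1.3 kcal/mol, both in electronic energy in the gas phase. For the third, set against B3LYP-D3(BJ)/def2-SVP, M06-2X/6-311+G(d,p)//B3LYP-D3(BJ)/def2-SVP raises the barrier, counted from the reactant at its lowest located minimum, by 3.6 kcal/mol, both in electronic energy in the gas phase. For the fourth, set against B3LYP-D3(BJ)/def2-SVP, ωB97X-D/6-311+G(d,p)//B3LYP-D3(BJ)/def2-SVP raises the barrier, counted from the reactant at its lowest located minimum, by 4.5 kcal/mol, both in electronic energy in the gas phase.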